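The discussion starts at the reactant end of the path, with every drawn bond of the two partners still in place: `C[Si](C)(C)C[NH2+:5][BH3-:6].[CH2:2]=[O:8]>>C[Si](C)(C)C[NH:5][BH2:6].[CH3:2][OH:8]`.

As drawn, from left to right, this step is a transfer of two hydrogens from an amine borane to a carbonyl group.

On the left, N5 carries H5, a further hydrogen, a methylene group bearing the trimethylsilyl group, and B6. B6 carries H6 and two further hydrogens. N5 bears a formal positive charge and B6 a formal negative one. The second partner is a bare carbonyl group, with C2 double-bonded to O8 and two hydrogens on C2. On the right stand `[BH2:6][NH:5]C[Si](C)(C)C`, with one hydrogen on N5 and two on B6, and `[CH3:2][OH:8]`, in which C2 carries the former H6 and O8 carries the former H5. Both formal charges are gone.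

Reading across the arrow, H6 moves from B6 to C2, and H5 moves from N5 to O8. Two bonds form, H6-C2 and H5-O8, and two break, B6-H6 and H5-N5, while C2-O8 drops to a single bond. B6-N5 is drawn single on both sides, and the silicon and its methylene group take part in none of the drawn changes. What the structures leave open is how high the path climbs, where its transition state lies, and how these bonds change relative to one another.

From the structures, the discussion now turns to the calculation. Unless something else is named, an energy here is an electronic energy at B3LYP-D3(BJ)/def2-SVP in the gas phase, and a barrier is counted from the complex of the two partners. Bond orders are Wiberg bond orders in the IAO basis.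

Where do H6 and H5 stand on the way up? In the calculation, at 25% of the stretch of the path in which the bonds change the electronic energy at B3LYP-D3(BJ)/def2-SVP in the gas phase is 6.2 kcal/mol above the complex of the two partners, with H5-O8 at 1.58 Å (bond order 0.14), H6-C2 at 1.62 Å (0.23), H5-N5 at 1.06 Å (0.75), B6-H6 at 1.28 Å (0.71).

How high is the summit? The calculation finds a barrier of 7.2 kcal/mol in electronic energy above the complex of the two partners at B3LYP-D3(BJ)/def2-SVP in the gas phase. Beside it stands a barrier of 11.6 kcal/mol in electronic energy above the complex of the two partners at ωB97M-V/def2-TZVP//B3LYP-D3(BJ)/def2-SVP in the gas phase.

Where does the transition state lie? The transition state comes at 37% of the stretch of the path in which the bonds change, and judged by how far the bond changes have come, the transition state is early.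

Do the bonds change together or one after the other? Along the path the bonds change in one stage. For the pair of bonds at H6, B6-H6 reaches half of its change at 38% of the stretch of the path in which the bonds change, and H6-C2 reaches half of its change at 39% of that stretch. For the pair at H5, H5-O8 reaches half of its change at 45% of that stretch, and H5-N5 reaches half of its change at 45% of that stretch.

How do the four bonds stand at the transition state itself? B6-H6 and H6-C2 are about equally far along at the transition state, and H5-O8 and H5-N5 are about equally far along at the transition state. Across the two hydrogens, H6-C2 is further along than H5-O8 at the transition state, and B6-H6 is further along than H5-N5 at the transition state.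

Beyond the transition state, attention goes to H5-O8 and H6-C2 on the one hand, and to H5-N5 and B6-H6 on the other. On this side of the summit, at 98% of the stretch of the path in which the bonds change the electronic energy at B3LYP-D3(BJ)/def2-SVP in the gas phase is 17.7 kcal/mol below the complex of the two partners, with H5-O8 at 0.97 Å (bond order 0.80), H6-C2 at 1.11 Å (0.93), H5-N5 at 1.91 Å (0.07), B6-H6 at 2.18 Å (0.03).

The point at 98% of that stretch is not the path's end: its energy stands 5.3 kcal/mol above the minimum at the product end of the path. The calculation gives a reaction energy of -23.0 kcal/mol in electronic energy between the minima at the two ends of the path at B3LYP-D3(BJ)/def2-SVP in the gas phase.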